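Which groups sit on or next to the reacting atoms of `CN(C)[C@@H]1C[C@@:7]2(C)[N:8]=[N:2][C@@H:9]1[N:4]=[N:3]2>>CN(C)[C@@H]1C[C:7](C)=[N:8][N:2]=[CH:9]1.[N:4]#[N:3]`?

As drawn, from left to right, this step is a retro-Diels-Alder loss of dinitrogen from the bicyclic adduct of an azine and an alkene.

C7 bears a methyl group and C9 bears a hydrogen. The neighbour of C9 on the carbon side is a ring carbon that carries a hydrogen and the dimethylamino group, and this carbon is joined to a methylene carbon, which is bonded to C7. The dimethylamino group therefore stands on no reacting atom; its nitrogen is two bonds away from C9. The nitrogen atoms N2, N3, N4 and N8 carry no substituent.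

How are these atoms linked in `CN(C)[C@@H]1C[C@:7]2(C)[N:3]=[N:4][C@H:9]1[N:2]=[N:8]2`? C7 and C9 are the two bridgeheads, and three bridges of two atoms each run between them. One bridge is N8 and N2, joined by a double bond, with N8 on C7 and N2 on C9. The second is N3 and N4, also joined by a double bond, with N3 on C7 and N4 on C9. The third is the pair of carbons named above. Any two bridges make up a six-membered ring, so the molecule holds three such rings.

Which bonds break? C7-N3 and N4-C9 break, and these two bonds are all that tie the second bridge to the rest of the molecule. No new sigma bond forms. N3-N4 becomes the triple bond of `N#N`.

What is new in the other product? `C[C:7]1=[N:8][N:2]=[CH:9][C@H](N(C)C)C1` is a single six-membered ring, made of the first and third bridges with their two bridgeheads. C7-N8 rises to a double bond, C9-N2 rises to a double bond, and N2-N8 drops to a single bond. C7 now bears its methyl group on a carbon-nitrogen double bond, and C9 its hydrogen on the other. Of the three stereocentres drawn in the reactant, the carbon with the dimethylamino group alone remains one.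

Counted from the reactant at its lowest located minimum; in this class one molecule passes through the saddle point; all at B3LYP-D3(BJ)/def2-SVP, geometries and harmonic frequencies too, as an ideal gas at 298.15 K and 1 atm. The Gibbs free energy of activation is the electronic barrier plus the changes in zero-point energy and thermal enthalpy, plus the entropy term, which is minus the temperature times the change in entropy. A correction of -2.0 kcal/mol leads from 10.4 kcal/mol in electronic energy to 8.4 kcal/mol in free energy. One molecule keeps its translation and nearly all its rotation: the entropy term alone comes to -0.5 kcal/mol. 214 reactions of the class are counted: their median correction is -2.2 kcal/mol, and four of five run from -2.4 kcal/mol to -1.9 kcal/mol; here it lies inside that range. Among these reactions a correction of -2.2 kcal/mol brought the electronic barrier to the one in free energy, within a margin of 0.3 kcal/mol, in at least four cases in five. Here: 10.4 kcal/mol less 2.2 kcal/mol leaves 8.2 kcal/mol, against 8.4 kcal/mol computed: 0.2 kcal/mol apart, inside the margin.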